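Let us put the step on the board: `CC[C@@H:2]1[CH:7]=[CH:4][CH2:6][S@@:5](=O)[O:8]1>>CC/[CH:2]=[CH:7]\[CH:4]=[CH2:6].O=[S:5]=[O:8]`. Two bonds have to break, C6-S5 and C2-O8. On the left we have a ring of six atoms, running C2, C7, C4, C6, S5, O8 and back to C2. An ethyl group sits on C2, and S5 carries one oxygen outside the ring besides O8 inside it. On the right the ring is gone. C2, C7, C4 and C6 stand in an open chain of four carbons, and S5 leaves with both its oxygens. The ethyl group stays on C2, which is now an end of the diene. The double bonds move as well, as the drawing shows. C4-C7 drops to a single bond. C6-C4 rises to a double bond, C7-C2 rises to a double bond, and O8-S5 rises to a double bond.

The step drawn here, read from left to right, is a retro-hetero-Diels-Alder loss of sulfur dioxide from a sultine to a diene.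

The drawing alone leaves open where the transition state stands, how high it stands and how the two breaking bonds share the work. To talk about these we fix our terms. By bond order is meant the Wiberg bond order in the IAO basis. What follows is electronic energy at B3LYP-D3(BJ)/def2-SVP in the gas phase wherever nothing else is named, with each barrier counted from the minimum at the reactant end of the path. The path computed for this step runs through the endo saddle point.

Where on the way from the ring to the open chain does the transition state lie? The transition state comes at 49% of the stretch of the path in which the bonds change. The atoms to watch are the pair C6 and S5 and the pair C2 and O8. 49% into the stretch of the path in which the bonds change, the electronic energy at B3LYP-D3(BJ)/def2-SVP in the gas phase stands at 23.7 kcal/mol above the minimum at the reactant end of the path; C6-S5 is 2.32 Å long (bond order 0.38), C2-O8 is 1.99 Å long (0.37).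

How high is that climb? In the calculation the climb comes out as a barrier of 23.7 kcal/mol in electronic energy above the minimum at the reactant end of the path at B3LYP-D3(BJ)/def2-SVP in the gas phase. Beside it stands a barrier of 29.4 kcal/mol in electronic energy above the minimum at the reactant end of the path at ωB97M-V/def2-TZVP//B3LYP-D3(BJ)/def2-SVP in the gas phase.

How much of their change have C6-S5 and C2-O8 made at the transition state? The two breaking bonds have made 59% of their change in bond order at the transition state, on average: by that measure (under 40% early, over 60% late) it is central; where it lies on the way, in per cent of the stretch, is another measure. And do C2-O8 and C6-S5 change together, or one after the other? Along the path C2-O8 and C6-S5 change together. The path runs in one stage.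

Next we return to C6-S5 and C2-O8. 100% into the stretch of the path in which the bonds change, the electronic energy at B3LYP-D3(BJ)/def2-SVP in the gas phase stands at 14.2 kcal/mol above the minimum at the reactant end of the path; C6-S5 is 2.75 Å long (bond order 0.09), C2-O8 is 2.63 Å long (0.04). The point at 100% of that stretch is not the path's end: its energy stands 3.6 kcal/mol above the minimum at the product end of the path. For the whole step the calculation gives a reaction energy of 10.6 kcal/mol in electronic energy between the minima at the two ends of the path at B3LYP-D3(BJ)/def2-SVP in the gas phase.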